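Look at the two molecules on the board and ask what sits on each reacting atom. Take `[CH:5]#[N+:8][S-:1]` first. You see C5 carrying one hydrogen and bound to N8, which bears the positive formal charge, while S1, on the far side of N8, bears the negative one. Now take `COc1ccc(C[C:9]#[CH:4])cc1`. What do its two alkyne carbons carry? C4 is the end of the chain and holds one hydrogen. C9 holds a methylene group, and that methylene links it to a benzene ring with a methoxy group at the opposite ring position.

Here is the whole change as drawn: `[CH:5]#[N+:8][S-:1].COc1ccc(C[C:9]#[CH:4])cc1>>COc1ccc(C[c:9]2[cH:5][n:8][s:1][cH:4]2)cc1`

Which bonds must form? Two of them: C5-C9 and S1-C4. Walk round the product and you count a ring of five atoms, C9, C5, N8, S1 and C4, with the methylene group still on C9 and the hydrogen still on C4.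

The step drawn here, read from left to right, is a 1,3-dipolar cycloaddition of a nitrile sulfide to an alkyne.

Where does the geometry come from? The saddle point and the minima on both sides were optimised at B3LYP-D3(BJ)/def2-SVP, and every other level in this case is a single point on those structures. That leaves you two open questions. How high is the barrier at the level of the geometry? And what does each of the other levels give for this one saddle point?

One convention comes before any energy: what follows is electronic energy at B3LYP-D3(BJ)/def2-SVP in the gas phase, with each barrier counted from the separated molecules, wherever nothing else is named.

Start at home, then. The calculation arrives at a barrier of 5.3 kcal/mol at B3LYP-D3(BJ)/def2-SVP in the gas phase, in electronic energy, above the separated molecules. The first single point brings a barrier of 10.7 kcal/mol at M06-2X/def2-TZVP//B3LYP-D3(BJ)/def2-SVP in the gas phase, in electronic energy, above the separated molecules. The second brings a barrier of 6.1 kcal/mol at PBE0-D3(BJ)/def2-TZVP//B3LYP-D3(BJ)/def2-SVP in the gas phase, in electronic energy, above the separated molecules. The third brings a barrier of 9.5 kcal/mol at ωB97M-V/def2-TZVP//B3LYP-D3(BJ)/def2-SVP in the gas phase, in electronic energy, above the separated molecules.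

Now look at the far end of the step, the product with its new ring. For the level of the geometry, you find a reaction energy of -84.4 kcal/mol at B3LYP-D3(BJ)/def2-SVP in the gas phase, in electronic energy, between the separate, relaxed molecules of the two sides. The first single point gives a reaction energy of -83.5 kcal/mol at M06-2X/def2-TZVP//B3LYP-D3(BJ)/def2-SVP in the gas phase, in electronic energy, between the separate, relaxed molecules of the two sides. The second gives a reaction energy of -94.6 kcal/mol at PBE0-D3(BJ)/def2-TZVP//B3LYP-D3(BJ)/def2-SVP in the gas phase, in electronic energy, between the separate, relaxed molecules of the two sides. The third gives a reaction energy of -89.3 kcal/mol at ωB97M-V/def2-TZVP//B3LYP-D3(BJ)/def2-SVP in the gas phase, in electronic energy, between the separate, relaxed molecules of the two sides.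

How far does each barrier stand from the one at home? Go through the levels in the same order as before. For the first, in electronic energy in the gas phase, the change from B3LYP-D3(BJ)/def2-SVP to M06-2X/def2-TZVP//B3LYP-D3(BJ)/def2-SVP raises the barrier, counted from the separated molecules, by 5.4 kcal/mol. For the second, in electronic energy in the gas phase, the change from B3LYP-D3(BJ)/def2-SVP to PBE0-D3(BJ)/def2-TZVP//B3LYP-D3(BJ)/def2-SVP moves the barrier, counted from the separated molecules, by 0.8 kcal/mol: the two values count as about the same. And for the third, in electronic energy in the gas phase, the change from B3LYP-D3(BJ)/def2-SVP to ωB97M-V/def2-TZVP//B3LYP-D3(BJ)/def2-SVP raises the barrier, counted from the separated molecules, by 4.2 kcal/mol.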